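Read as drawn, the diene `N#C[c:3]1[cH:7][cH:8]o[cH:5]1` is a five-membered ring with one oxygen and a cyano group on C3, next to the reacting terminus C5; the other terminus, C8, has the unsubstituted C7 as its ring neighbour. In the dienophile `CC(=O)/[CH:1]=[CH:4]/Cl`, C1 bears the acetyl group and C4 bears the chlorine. In the same step C8-C4 forms and C5-C1 forms, giving the oxygen-bridged bicycle `CC(=O)[C@H:1]1[C@H:4](Cl)[C@@H:8]2[CH:7]=[C:3](C#N)[C@H:5]1O2`. C8-C7 drops to a single bond, C3-C5 drops to a single bond, C4-C1 drops to a single bond, and C7-C3 rises to a double bond. The reacting atoms make a ring of six at the transition state, which is exo with the enone s-cis.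

From the structures alone, the forecaster reasoned that the substituents would work against each other. The cyano group was expected to drain the diene and make it a poorer partner for the dienophile, which should push the barrier up. The acetyl group was expected to help the alkene, and the chlorine should add a further pull. On the energy of reaction, the forecaster argued that trading pi bonds for sigma bonds should pay for the lost ring stabilisation, and that the bicyclic product should limit the gain.

A convention comes before any energy: what follows is electronic energy at ωB97M-V/def2-TZVP on geometries from B3LYP-D3(BJ)/def2-SVP in the gas phase wherever nothing else is named, with each barrier counted from the separated molecules. For this saddle point the calculation gives a barrier of 21.2 kcal/mol in electronic energy above the separated molecules at ωB97M-V/def2-TZVP//B3LYP-D3(BJ)/def2-SVP in the gas phase. On the height of the barrier, the blind forecast of 26.0 kcal/mol for the barrier in electronic energy above the separated molecules at ωB97M-V/def2-TZVP//B3LYP-D3(BJ)/def2-SVP in the gas phase was 4.8 kcal/mol too high. The product side closes with a reaction energy of -13.4 kcal/mol in electronic energy between the separate, relaxed molecules of the two sides at ωB97M-V/def2-TZVP//B3LYP-D3(BJ)/def2-SVP in the gas phase. The blind forecast of -13.0 kcal/mol for the reaction energy in electronic energy between the separate, relaxed molecules of the two sides at ωB97M-V/def2-TZVP//B3LYP-D3(BJ)/def2-SVP in the gas phase was 0.4 kcal/mol too high, which counts as a hit.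

The same saddle point can be quoted in other kinds of energy. With the vibrational ground state included one has a barrier of 22.3 kcal/mol in electronic energy with zero-point energy above the separated molecules at ωB97M-V/def2-TZVP//B3LYP-D3(BJ)/def2-SVP in the gas phase. The enthalpy of activation is the difference in heat content between the saddle point and the starting molecules, thermal terms included. Here it appears as a barrier of 21.7 kcal/mol in enthalpy above the separated molecules at ωB97M-V/def2-TZVP//B3LYP-D3(BJ)/def2-SVP in the gas phase. The free energy is a different quantity again, a barrier of 35.6 kcal/mol in free energy (harmonic, 1 atm) above the separated molecules at ωB97M-V/def2-TZVP//B3LYP-D3(BJ)/def2-SVP in the gas phase. Treating the low modes differently yields a barrier of 36.4 kcal/mol in free energy (low modes after Grimme, 1 atm) above the separated molecules at ωB97M-V/def2-TZVP//B3LYP-D3(BJ)/def2-SVP in the gas phase. Changing the standard state as well leaves a barrier of 34.5 kcal/mol in free energy (low modes after Grimme, 1 M) above the separated molecules at ωB97M-V/def2-TZVP//B3LYP-D3(BJ)/def2-SVP in the gas phase.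

Next, the level of theory on fixed geometries: the barrier in electronic energy above the separated molecules in the gas phase, always with the saddle point and the minima on both sides as optimised at B3LYP-D3(BJ)/def2-SVP, comes to 18.0 kcal/mol at B3LYP-D3(BJ)/def2-SVP, 18.7 kcal/mol at M06-2X/6-311+G(d,p), 21.9 kcal/mol at M06-2X/def2-TZVP, 17.3 kcal/mol at PBE0-D3(BJ)/def2-TZVP and 21.2 kcal/mol at ωB97M-V/def2-TZVP. Against the level of the geometry, in electronic energy in the gas phase, the change from B3LYP-D3(BJ)/def2-SVP to M06-2X/def2-TZVP//B3LYP-D3(BJ)/def2-SVP raises the barrier, counted from the separated molecules, by 3.9 kcal/mol. Continuum solvent comes at the end of the survey. For the polar medium, going from the gas phase to the SMD (solvation model based on density) continuum model of acetonitrile at B3LYP-D3(BJ)/def2-SVP, in electronic energy, moves the barrier, counted from the separated molecules, by 1.0 kcal/mol, which counts as about the same. For the other medium, going from the gas phase to the SMD (solvation model based on density) continuum model of toluene at B3LYP-D3(BJ)/def2-SVP, in electronic energy, moves the barrier, counted from the separated molecules, by 0.0 kcal/mol, which counts as about the same.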